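`CCC(=O)/[C:1](C)=[S+:7]/[O-:9].FC(F)(F)[C:6]#[CH:5]`

I start with the ring of five atoms in which the bonds change: C1, S7, O9, C5 and C6. The step as drawn reads `CCC(=O)/[C:1](C)=[S+:7]/[O-:9].FC(F)(F)[C:6]#[CH:5]>>CCC(=O)[C@@:1]1(C)[S:7][O:9][CH:5]=[C:6]1C(F)(F)F`. As drawn, from left to right, this step is a 1,3-dipolar cycloaddition of a sulfine (a thiocarbonyl oxide) to an alkyne. This sulfine has two forms, and this step starts from the one with the larger group on carbon across from the oxygen; its barrier and reaction energy count from that form alone. I name the molecules now: partner A is `CCC(=O)/[C:1](C)=[S+:7]/[O-:9]`, which bears C1, S7 and O9, and partner B is `[CH:5]#[C:6]C(F)(F)F`, which bears C5 and C6.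

What do the structures demand? Two bonds must form, C1-C6 and O9-C5. C1-S7 drops to a single bond. C6-C5 drops to a double bond. Next I look at the groups. C1 holds a methyl group and a carbonyl group that bears an ethyl group. C6 holds the trifluoromethyl group. C5 holds a hydrogen. The carbon with the trifluoromethyl group ends up on C1, and the carbon with the hydrogen ends up on oxygen. That gives me my questions. How long are the new contacts at the saddle point? Do they change in one go? Where does the saddle point lie between the two ends?

I take the geometry now. The optimised structure has C1-C6 at 2.37 Å and O9-C5 at 1.99 Å at the transition state. Distances alone leave me short of a measure of progress, and I want one. By bond order is meant the Wiberg bond order in the IAO basis, by charge the IAO charge, at B3LYP-D3(BJ)/def2-SVP. How far has each new bond come? C1-C6 has made 27% of its change in bond order at the transition state. O9-C5 has made 33% of its change in bond order. And the bonds of the ring that were already there? They stand at a bond order of 1.33 for C1-S7, a bond order of 2.44 for C6-C5 and a bond order of 1.15 for S7-O9. I commit to the shape of the path: along the path the bonds change in one stage. I place the saddle point too: this is an early transition state.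

Which partner gives electrons? I compare the two orbital pairs. The gap from the HOMO of partner A to the LUMO of partner B at B3LYP-D3(BJ)/def2-SVP, 6.8 eV, is larger than the gap from the HOMO of partner B to the LUMO of partner A at B3LYP-D3(BJ)/def2-SVP, 5.8 eV.

Now the energy. Here the level is ωB97M-V/def2-TZVP//B3LYP-D3(BJ)/def2-SVP in the gas phase, energies are told in electronic energy and a barrier is measured from the complex of the two partners, save where something else is named. The climb comes out as a barrier of 26.7 kcal/mol at ωB97M-V/def2-TZVP//B3LYP-D3(BJ)/def2-SVP in the gas phase, in electronic energy, above the complex of the two partners. What does it cost to bend each partner into shape? The electronic distortion energy of partner A at B3LYP-D3(BJ)/def2-SVP in the gas phase, 14.4 kcal/mol, is larger than that of partner B, 11.9 kcal/mol. I set that against what the partners regain from each other: the 14.4 kcal/mol of electronic energy to distort partner A, the 11.9 kcal/mol of electronic energy to distort partner B and the electronic interaction energy of -16.4 kcal/mol between them add up to the barrier of 9.9 kcal/mol in electronic energy above the separated molecules at B3LYP-D3(BJ)/def2-SVP in the gas phase. Where does the step end? The closed ring stands at a reaction energy of -48.3 kcal/mol at ωB97M-V/def2-TZVP//B3LYP-D3(BJ)/def2-SVP in the gas phase, in electronic energy, between the minima at the two ends of the path.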